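The azide `COC[N:3]=[N+:5]=[N-:1]` carries a methoxymethyl group on N3, N5 stands in the middle of the chain, and N1 is the bare end. The alkyne `Clc1ccc([C:2]#[CH:7])cc1` has a hydrogen on C7 and a chlorophenyl ring on C2, with the chlorine para to the triple bond.

How can these two molecules join? Each end of the azide can meet each end of the alkyne, and that gives a fork with two ways of pairing them. On the substituted carbon at terminal nitrogen path, `COC[N:3]=[N+:5]=[N-:1].Clc1ccc([C:2]#[CH:7])cc1>>COC[n:3]1[n:5][n:1][c:2](-c2ccc(Cl)cc2)[cH:7]1`, N3-C7 forms and N1-C2 forms, giving `COC[n:3]1[cH:7][c:2](-c2ccc(Cl)cc2)[n:1][n:5]1`. There the carbon with the chlorophenyl ring is bonded to N1, and the carbon with the hydrogen is bonded to N3. On the substituted carbon at substituted nitrogen path, `COC[N:3]=[N+:5]=[N-:1].Clc1ccc([C:2]#[CH:7])cc1>>COC[n:3]1[n:5][n:1][cH:7][c:2]1-c1ccc(Cl)cc1`, N3-C2 forms and N1-C7 forms, giving `COC[n:3]1[n:5][n:1][cH:7][c:2]1-c1ccc(Cl)cc1`. There the carbon with the chlorophenyl ring stands right beside N3 and its methoxymethyl group. Either product holds a five-membered ring of three nitrogens and two carbons.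

Which pairing should be the better one? From the structures alone, the forecaster reasoned, mistakenly, that N1 would be the nucleophilic end of the azide and that N3 would be the electrophilic end, whereas in an azide the substituted nitrogen is the nucleophilic end and the bare nitrogen is the electrophilic one. It expected that the aryl ring would stabilize C2 by conjugation. The forecaster thought that C7 would have the larger frontier orbital coefficient and would be the more open end of the alkyne. From its premises, the forecaster reasoned that N3 with C7 and N1 with C2 would be the better-matched pairing. It expected the rival pairing to press the aryl ring against the methoxymethyl group in the transition state. The forecaster expected that the substituted carbon at terminal nitrogen path would have the lower barrier, and it guessed a figure for the gap between the two paths.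

Unless something else is named, barriers are counted from the separated molecules and given in electronic energy, in the gas phase, at ωB97M-V/def2-TZVP//B3LYP-D3(BJ)/def2-SVP. The blind forecast that the substituted carbon at terminal nitrogen path would have the lower barrier does not hold: the barrier in electronic energy above the separated molecules at ωB97M-V/def2-TZVP//B3LYP-D3(BJ)/def2-SVP in the gas phase on the substituted carbon at substituted nitrogen path, 17.9 kcal/mol, is lower than that on the substituted carbon at terminal nitrogen path, 19.9 kcal/mol. As for the size of the gap, the blind forecast of 1.5 kcal/mol for the gap by which the substituted carbon at terminal nitrogen path would lie below the other, both barriers taken in electronic energy above the separated molecules at ωB97M-V/def2-TZVP//B3LYP-D3(BJ)/def2-SVP in the gas phase, came out 3.5 kcal/mol too large.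

Where does each path stand at its saddle point? Here the bonds and atoms of the two transition states come into view, and the charges are IAO charges and the bond orders are of Wiberg's kind, in the IAO basis, at B3LYP-D3(BJ)/def2-SVP. The transition state is early in both paths.

Now the new bonds, path by path. N3-C7 has covered 23% of the way to its product bond order at the transition state of the substituted carbon at terminal nitrogen path, and N1-C2 has covered 20% of the way to its product bond order. At the transition state of the substituted carbon at terminal nitrogen path, N3-C7 and N1-C2 are about equally far along. On the rival path, N3-C2 has covered 20% of the way to its product bond order at the transition state of the substituted carbon at substituted nitrogen path, and N1-C7 has covered 24% of the way to its product bond order.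

What do the atoms carry at these points? Turning to the azide ends, the two paths are about the same in the charge on N3 and the charge on N1, all at the transition state. The alkyne carbons are the atoms to compare next. The optimised structure on one side has C7 with a charge of -0.19 e at the transition state of the substituted carbon at terminal nitrogen path and C2 with a charge of -0.06 e. The structure on the other side has C2 with a charge of -0.02 e at the transition state of the substituted carbon at substituted nitrogen path and C7 with a charge of -0.21 e.

What stands at the fork once both barriers are in place? In the calculation, the substituted carbon at substituted nitrogen path is favoured over the substituted carbon at terminal nitrogen path, of the paths computed, and the barrier in electronic energy above the separated molecules at ωB97M-V/def2-TZVP//B3LYP-D3(BJ)/def2-SVP in the gas phase of the substituted carbon at substituted nitrogen path lies 2.0 kcal/mol below that of the substituted carbon at terminal nitrogen path.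

What about the two products of the fork? Set side by side, the reaction energy in electronic energy between the separate, relaxed molecules of the two sides at ωB97M-V/def2-TZVP//B3LYP-D3(BJ)/def2-SVP in the gas phase on the substituted carbon at terminal nitrogen path, -75.2 kcal/mol, and that on the substituted carbon at substituted nitrogen path, -74.7 kcal/mol, are about the same.

One further look goes to the energies from the geometry optimisation itself: the barrier in electronic energy above the separated molecules at B3LYP-D3(BJ)/def2-SVP in the gas phase on the substituted carbon at substituted nitrogen path, 12.1 kcal/mol, is lower than that on the substituted carbon at terminal nitrogen path, 14.3 kcal/mol.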